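`CC(C)(c1cccc(Cl)c1)[C:9]#[CH:7].C[S:4][OH:2]>>CC(C)(c1cccc(Cl)c1)[C:9](=[CH2:7])[S@@:4](C)=[O:2]`

`CC(C)(C(F)(F)F)[C:9]#[CH:7].C[S:4][OH:2]>>CC(C)(C(F)(F)F)[C:9](=[CH2:7])[S@@:4](C)=[O:2]`

The two reactions shown share their class: either one, taken from left to right as drawn, is a syn addition of a sulfenic acid to an alkyne over five centres, giving the vinyl sulfoxide.

The same sulfenic acid stands on the left-hand side of both reactions: S4 carries a methyl group and O2, and O2 carries H2. Its partner in both is a terminal alkyne, with a triple bond joining C7, which bears one hydrogen, to C9. The right-hand side of each reaction is a single molecule, the vinyl sulfoxide. There C9 carries S4 through the new bond C9-S4, and C7 carries the former H2 through the new bond C7-H2, which makes C7 a methylene end. O2-H2 is lost, and O2 is left bonded to sulfur alone; the sulfur-oxygen bond is drawn single on the left-hand side and double on the right-hand side. C7-C9 is drawn triple on the left-hand side and double on the right-hand side. These changes are the same in the two members. The members differ in one group: the 3-chlorophenyl member carries a 3-chlorophenyl group where the trifluoromethyl member carries a trifluoromethyl group. On each side of either reaction, this group stands on a carbon that also bears two methyl groups and is itself bonded to C9. The changed group is bonded to none of the atoms whose bonds change: one carbon stands between it and C9.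

What is compared throughout is the electronic reaction energy in the gas phase; structures are not part of the comparison: reactants and products are those optimised at B3LYP-D3(BJ)/def2-SVP for both levels; which member has the lower, that is the more negative, reaction energy is said only for differences above 1.0 kcal/mol; a reaction energy is, for both members, the difference between the separate, relaxed molecules of the two sides, left-hand side subtracted from right-hand side. The 3-chlorophenyl member has a reaction energy of -27.6 kcal/mol at B3LYP-D3(BJ)/def2-SVP, the trifluoromethyl member one of -25.4 kcal/mol; the difference comes to 2.2 kcal/mol, and the lower value belongs to the 3-chlorophenyl member. The 3-chlorophenyl member's reaction energy at B3LYP-D3(BJ)/def2-TZVP amounts to -32.4 kcal/mol, the trifluoromethyl member's to -29.0 kcal/mol: the 3-chlorophenyl member is lower in reaction energy by 3.4 kcal/mol. Subtracting the 3-chlorophenyl member's reaction energy from the trifluoromethyl member's gives the energy of a formal exchange: the trifluoromethyl member's reaction forwards, the 3-chlorophenyl member's backwards. Putting B3LYP-D3(BJ)/def2-TZVP in place of B3LYP-D3(BJ)/def2-SVP shifts the 3-chlorophenyl member's reaction energy by -4.8 kcal/mol and the trifluoromethyl member's by -3.6 kcal/mol; the difference between the two changes by 1.2 kcal/mol, from +2.2 kcal/mol to +3.4 kcal/mol. For this class the count runs over 279 pairs, which draw on 200 reactions: signs aside, the median is 5.9 kcal/mol for a reaction energy's shift and 0.5 kcal/mol for a difference's change, and 1.2 kcal/mol bounds the change in eight pairs out of ten; for the 191 pairs that can be ranked at B3LYP-D3(BJ)/def2-SVP, the ranking at B3LYP-D3(BJ)/def2-TZVP is the same in 155, reversed in none and too close to call in 36; this pair was itself counted for the class. On a further pair from this class, estimate the difference at B3LYP-D3(BJ)/def2-TZVP by the one at B3LYP-D3(BJ)/def2-SVP; eight times out of ten the two lie within 1.2 kcal/mol; the lower member stays the lower in 155 of 191 pairs that can be ranked; for a single reaction energy the median shift is 5.9 kcal/mol: at least twice a difference's 0.5 kcal/mol; the accuracy of either level is not what these counts test. Carried over unchanged, this pair's difference would be off by 1.2 kcal/mol, within the 1.2 kcal/mol allowed; the 3-chlorophenyl member stays the lower member, at B3LYP-D3(BJ)/def2-SVP and at B3LYP-D3(BJ)/def2-TZVP.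

How often such an estimate holds was counted on some computed cases of the class; for further cases it may hold less often.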